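Before trusting any barrier, look at what is drawn. In `O=C[C@H:3]([C:6]#[CH:1])[O:9][CH:7]=[CH2:5]` the carbon C3 bears three groups besides its hydrogen: a formyl group, the ethynyl group C6-C1 with a terminal hydrogen on C1, and the oxygen O9. That oxygen carries a vinyl group, C7 bonded to O9 and the methylene end C5 beyond it. Counting along the chain gives C1, C6, C3, O9, C7, C5: six atoms, with an unsaturated carbon at each end.

What has to change to reach `O=C[CH:3]=[C:6]=[CH:1][CH2:5][CH:7]=[O:9]`? C5-C1 forms, and O9-C3 breaks. C7-O9 rises to a double bond, giving a new aldehyde, while C5-C7 drops to a single bond. On the other side C3-C6 rises to a double bond, and the triple bond C6-C1 is drawn as a double bond in the product, so that C3, C6 and C1 make up an allene next to the formyl group that was there from the start. At the saddle point the reacting atoms form a ring of six atoms, with the formyl group on C3 turned s-cis to the developing C3-C6 double bond.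

The structures tell which bonds change; they are silent on the price. How high is the barrier, and how far does the answer depend on the level that is asked? A convention is needed before any energy: energies are given in electronic energy at B3LYP-D3(BJ)/def2-SVP in the gas phase, unless something else is named, and a barrier is counted from the reactant at its lowest located minimum. The saddle point and the minima on both sides were optimised there, and every other level is a single point on those structures.

At the geometry's own level the step shows a 26.2 kcal/mol barrier in electronic energy above the reactant at its lowest located minimum at B3LYP-D3(BJ)/def2-SVP in the gas phase. What lies on the far side? The computed answer is a reaction energy of -32.0 kcal/mol in electronic energy between the separate, relaxed molecules of the two sides at B3LYP-D3(BJ)/def2-SVP in the gas phase.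

Now the sceptic's question: what do other levels say of the same structures? Take them one name after another. For the climb, the single points yield a 33.1 kcal/mol barrier in electronic energy above the reactant at its lowest located minimum at M06-2X/6-311+G(d,p)//B3LYP-D3(BJ)/def2-SVP in the gas phase. As for the difference, set against B3LYP-D3(BJ)/def2-SVP, M06-2X/6-311+G(d,p)//B3LYP-D3(BJ)/def2-SVP raises the barrier, counted from the reactant at its lowest located minimum, by 6.9 kcal/mol, both in electronic energy in the gas phase. The product side comes with a reaction energy of -26.8 kcal/mol in electronic energy between the separate, relaxed molecules of the two sides at M06-2X/6-311+G(d,p)//B3LYP-D3(BJ)/def2-SVP in the gas phase.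

What of the next level? Here the step has a 28.3 kcal/mol barrier in electronic energy above the reactant at its lowest located minimum at PBE0-D3(BJ)/def2-TZVP//B3LYP-D3(BJ)/def2-SVP in the gas phase. In comparison, set against B3LYP-D3(BJ)/def2-SVP, PBE0-D3(BJ)/def2-TZVP//B3LYP-D3(BJ)/def2-SVP raises the barrier, counted from the reactant at its lowest located minimum, by 2.1 kcal/mol, both in electronic energy in the gas phase. Beside it stands a reaction energy of -32.4 kcal/mol in electronic energy between the separate, relaxed molecules of the two sides at PBE0-D3(BJ)/def2-TZVP//B3LYP-D3(BJ)/def2-SVP in the gas phase.

One level remains. It assigns the step a reaction energy of -28.3 kcal/mol in electronic energy between the separate, relaxed molecules of the two sides at ωB97M-V/def2-TZVP//B3LYP-D3(BJ)/def2-SVP in the gas phase. And the barrier? The calculation finds a 32.5 kcal/mol barrier in electronic energy above the reactant at its lowest located minimum at ωB97M-V/def2-TZVP//B3LYP-D3(BJ)/def2-SVP in the gas phase. Finally, set against B3LYP-D3(BJ)/def2-SVP, ωB97M-V/def2-TZVP//B3LYP-D3(BJ)/def2-SVP raises the barrier, counted from the reactant at its lowest located minimum, by 6.4 kcal/mol, both in electronic energy in the gas phase.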